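`C[C:4]1(C)[C:5](=O)[CH:3]=[C:9]1Cl`

The reactant has a ring of four carbon atoms, and each ring atom carries something of its own. C4 bears two methyl groups and no hydrogen. Its neighbour C5 is the carbonyl carbon, doubly bonded to the oxygen. C3, the next ring atom along from C5, carries the one hydrogen of the ring, and C9 carries the chlorine. C3 and C9 are joined by the ring's double bond, and a single bond from C9 to C4 closes the ring. The carbonyl group thus stands on one side of the carbon with the two methyl groups, and the chlorine-bearing carbon stands on the other. The step as drawn is `C[C:4]1(C)[C:5](=O)[CH:3]=[C:9]1Cl>>C[C:4](C)=[C:9](Cl)[CH:3]=[C:5]=O`.

Comparing the two sides atom by atom gives the bond changes. C5-C4 breaks, so the ring is gone and an open chain of four carbons runs from C4 through C9 and C3 to C5. C9-C4 rises to a double bond. C3-C9 drops to a single bond. C5-C3 rises to a double bond, so C5 carries two double bonds, one to C3 and one to the oxygen. The two methyl groups stay on C4, the chlorine stays on C9 and the hydrogen stays on C3. No new pair of atoms becomes bonded, and the other three bonds on the list only change their order. As drawn, from left to right, this step is an electrocyclic ring opening of a cyclobutenone to a vinylketene.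

What should such a change cost, and how should it run? The forecaster reasoned that the barrier should be that of a concerted opening of the ring. The forecaster argued that the two methyl groups and the chlorine should lower that barrier a little relative to the bare parent ring. The forecaster reasoned that bond breaking and the reorganisation of the double bonds would run side by side. It inferred that the transition state should lie roughly midway, with C5-C4 stretched and the new double bonds only partly formed. The forecaster expected a single event with no intermediate and no shoulder, and it concluded that the path should run in one stage.

Numbers now come in, and unless something else is named, an energy here is an electronic energy at B3LYP-D3(BJ)/def2-SVP in the gas phase, and a barrier is counted from the minimum at the reactant end of the path. For the bonds, charges are IAO charges and bond orders are Wiberg bond orders in the IAO basis. The bond to watch along the path is the one that breaks. How long is C5-C4 at a point on the climb, and what bond order does it retain? 26% into the stretch of the path in which the bonds change, the electronic energy at B3LYP-D3(BJ)/def2-SVP in the gas phase stands at 20.6 kcal/mol above the minimum at the reactant end of the path; C5-C4 is 1.87 Å long (bond order 0.65).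

How high is the saddle point between the two ends of the path? The calculation gives a barrier of 25.5 kcal/mol in electronic energy above the minimum at the reactant end of the path at B3LYP-D3(BJ)/def2-SVP in the gas phase. Beside it stands a barrier of 29.6 kcal/mol in electronic energy above the minimum at the reactant end of the path at ωB97M-V/def2-TZVP//B3LYP-D3(BJ)/def2-SVP in the gas phase. The blind forecast of 28.0 kcal/mol for the barrier in electronic energy above the minimum at the reactant end of the path at B3LYP-D3(BJ)/def2-SVP in the gas phase lies 2.5 kcal/mol over the calculated value.

Where on the path does this saddle point lie? The transition state lies at 48% of the stretch of the path in which the bonds change. For the breaking bond, C5-C4 reaches half of its change at 42% of that stretch. Concerning its place on the path, the blind forecast that the transition state would be central holds: judged by how far the bond changes have come, the transition state is central.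

What remains of C5-C4 at a point past the saddle? 95% into the stretch of the path in which the bonds change, the electronic energy at B3LYP-D3(BJ)/def2-SVP in the gas phase stands at 15.3 kcal/mol above the minimum at the reactant end of the path; C5-C4 is 2.58 Å long (bond order 0.09). The point at 95% of that stretch is not the path's end: its energy stands 16.6 kcal/mol above the minimum at the product end of the path. Next comes a reaction energy of -1.3 kcal/mol in electronic energy between the minima at the two ends of the path at B3LYP-D3(BJ)/def2-SVP in the gas phase. The blind forecast that the path would run in one stage holds: along the path the bonds change in one stage.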